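`C[C:4](Cl)=[C:1]=O.CC(C)C=[C:7]=[O:8]`

Look at the labels with me. C4-C7 forms and C1-O8 forms, and those are the two new bonds. C4-C1 drops to a single bond, and C7-O8 drops to a single bond. Where do these atoms sit? In `C[C:4](Cl)=[C:1]=O`, C4 carries the methyl group and the chlorine, and C1 carries an oxygen. In `CC(C)C=[C:7]=[O:8]`, C7 is bonded to O8 and to the carbon that bears the isopropyl group. Now you look at `CC(C)/C=[C:7]1/[C@@:4](C)(Cl)[C:1](=O)[O:8]1`: C7, C4, C1 and O8 make a ring of four atoms, C1 keeps its own oxygen as a carbonyl group, and C7 keeps its double bond to the carbon that bears the isopropyl group.

The step drawn here, read from left to right, is a [2+2] cycloaddition of two ketenes to a 4-alkylidene beta-lactone (the diketene type).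

Where was this structure found? The saddle point and the minima on both sides were optimised at B3LYP-D3(BJ)/def2-SVP, and each other level you meet here is a single point on those geometries. Three questions stay open. How high is the barrier at each level? How far does the number differ from level to level? What reaction energy does each level give? One convention holds for what comes: the level is B3LYP-D3(BJ)/def2-SVP in the gas phase and the energies are given in electronic energy, unless something else is named; a barrier is counted from the separated molecules.

Take the shifts to start with, one level at a time. Your first stop is a change of basis set: in electronic energy in the gas phase, the change from B3LYP-D3(BJ)/def2-SVP to B3LYP-D3(BJ)/6-31G(d)//B3LYP-D3(BJ)/def2-SVP moves the barrier, counted from the separated molecules, by 0.1 kcal/mol, which counts as about the same. At your second stop, in electronic energy in the gas phase, the change from B3LYP-D3(BJ)/def2-SVP to M06-2X/def2-TZVP//B3LYP-D3(BJ)/def2-SVP raises the barrier, counted from the separated molecules, by 4.1 kcal/mol. At your third stop, in electronic energy in the gas phase, the change from B3LYP-D3(BJ)/def2-SVP to PBE0-D3(BJ)/def2-TZVP//B3LYP-D3(BJ)/def2-SVP moves the barrier, counted from the separated molecules, by 0.3 kcal/mol, which counts as about the same. At your fourth stop, in electronic energy in the gas phase, the change from B3LYP-D3(BJ)/def2-SVP to ωB97M-V/def2-TZVP//B3LYP-D3(BJ)/def2-SVP raises the barrier, counted from the separated molecules, by 3.0 kcal/mol. At your fifth stop, in electronic energy in the gas phase, the change from B3LYP-D3(BJ)/def2-SVP to ωB97X-D/6-311+G(d,p)//B3LYP-D3(BJ)/def2-SVP raises the barrier, counted from the separated molecules, by 3.9 kcal/mol.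

Now you can have the barriers themselves, in the same order, opening with the geometry's own level. For this one saddle point, the barrier in electronic energy above the separated molecules in the gas phase, always with the saddle point and the minima on both sides as optimised at B3LYP-D3(BJ)/def2-SVP, comes to 14.8 kcal/mol at B3LYP-D3(BJ)/def2-SVP, 14.7 kcal/mol at B3LYP-D3(BJ)/6-31G(d), 18.8 kcal/mol at M06-2X/def2-TZVP, 14.5 kcal/mol at PBE0-D3(BJ)/def2-TZVP, 17.8 kcal/mol at ωB97M-V/def2-TZVP and 18.6 kcal/mol at ωB97X-D/6-311+G(d,p).

What about the reaction energies? You take them in that same order, two sides of the step at each stop. The calculation opens with a reaction energy of -35.6 kcal/mol in electronic energy between the separate, relaxed molecules of the two sides at B3LYP-D3(BJ)/def2-SVP in the gas phase. Next comes a reaction energy of -37.1 kcal/mol in electronic energy between the separate, relaxed molecules of the two sides at B3LYP-D3(BJ)/6-31G(d)//B3LYP-D3(BJ)/def2-SVP in the gas phase. Then you have a reaction energy of -33.5 kcal/mol in electronic energy between the separate, relaxed molecules of the two sides at M06-2X/def2-TZVP//B3LYP-D3(BJ)/def2-SVP in the gas phase. The stop after that brings a reaction energy of -38.0 kcal/mol in electronic energy between the separate, relaxed molecules of the two sides at PBE0-D3(BJ)/def2-TZVP//B3LYP-D3(BJ)/def2-SVP in the gas phase. Then stands a reaction energy of -36.1 kcal/mol in electronic energy between the separate, relaxed molecules of the two sides at ωB97M-V/def2-TZVP//B3LYP-D3(BJ)/def2-SVP in the gas phase. Your final stop brings a reaction energy of -35.5 kcal/mol in electronic energy between the separate, relaxed molecules of the two sides at ωB97X-D/6-311+G(d,p)//B3LYP-D3(BJ)/def2-SVP in the gas phase.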